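Read off the labels of `O=C[C:9]([CH:4]=[CH2:2])=[CH2:7].C1CC1[CH:6]=[O:8]>>O=C[C:9]1=[CH:4][CH2:2][C@H:6](C2CC2)[O:8][CH2:7]1`, the bonds to be made are C2-C6 and C7-O8. As drawn, from left to right, this step is a hetero-Diels-Alder reaction of a diene with a heterodienophile. Four other bonds change their order while each pair of atoms stays joined. C6-O8 drops to a single bond, C2-C4 drops to a single bond, C9-C7 drops to a single bond, and C4-C9 rises to a double bond. The diene `[CH2:2]=[CH:4][C:9](=[CH2:7])C=O` supplies four of the reacting atoms: its carbon chain runs C2, C4, C9, C7, with double bonds at C2-C4 and C9-C7 on either side of the single bond C4-C9. C2 and C7 are methylene ends, and the two new bonds attach there. C4 bears one hydrogen, and C9 bears a formyl group, whose carbon-oxygen double bond is no part of the change. The heterodienophile `[O:8]=[CH:6]C1CC1` is cyclopropanecarbaldehyde, and it supplies the remaining two atoms: the carbonyl carbon C6, which bears one hydrogen and a cyclopropyl ring, and the carbonyl oxygen O8. C2 thus joins the carbon end of the carbonyl group and C7 its oxygen end, and the cyclopropyl ring stays intact as drawn. New in `O=C[C:9]1=[CH:4][CH2:2][C@H:6](C2CC2)[O:8][CH2:7]1` is a six-membered ring of five carbons and one oxygen, with O8 as the ring oxygen between C6 and C7. C6 is now a stereocentre bearing hydrogen, the cyclopropyl ring, O8 and C2, drawn as one configuration, and C9 bears the formyl group on the one carbon-carbon double bond of the ring. Electronic energies in the gas phase, barriers from the separated molecules; both levels on geometries from B3LYP-D3(BJ)/def2-SVP. The barrier of this step: 23.7 kcal/mol at M06-2X/def2-TZVP; 24.1 kcal/mol at ωB97M-V/def2-TZVP; the move, +0.4 kcal/mol. Eight of ten of the 638 steps of its class computed alike show a move between -1.2 kcal/mol and +0.8 kcal/mol, with a median of -0.2 kcal/mol: this step lies inside that span. Between M06-2X/def2-TZVP and ωB97M-V/def2-TZVP the class's median move is small, -0.2 kcal/mol: on a next step of this class computed alike it is the allowance that counts: 1.0 kcal/mol around the barrier at M06-2X/def2-TZVP with the median added, as in eight of ten or more of these steps. For this step the sum is 23.5 kcal/mol and the barrier at ωB97M-V/def2-TZVP 24.1 kcal/mol: 0.6 kcal/mol apart, within the allowance.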